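`CC[C:1]#[N+:8][CH2-:2].C=CC[CH:5]=[CH2:3]>>C=CC[C@@H:5]1[C:1](CC)=[N:8][CH2:2][CH2:3]1`

`CC[C:1]#[N+:8][CH2-:2].C1CC1[CH:5]=[CH2:3]>>CC[C:1]1=[N:8][CH2:2][CH2:3][C@H:5]1C1CC1`

The two reactions drawn here belong to one class: read from left to right, each is a 1,3-dipolar cycloaddition of a nitrile ylide to an alkene.

The one change between the two structures is the group on C5: an allyl group in the allyl member, a cyclopropyl group in the cyclopropyl member. The nitrile ylide is the same in both. It has an ethyl group on C1, C1 is triply bonded to N8 as drawn, and N8 carries the methylene carbon C2; the negative charge is drawn on C2 and the positive one on N8. The other partner is an alkene with one substituent, with C5 double-bonded to the terminal methylene carbon C3. In both reactions C1-C5 forms and C2-C3 forms, C1-N8 drops to a double bond, and C5-C3 drops to a single bond. The changed group stands directly on C5, an atom that gains a bond. In the allyl member one methylene carbon joins C5 to a second carbon-carbon double bond, and that double bond takes no part in the drawn reaction. In the cyclopropyl member a carbon of the three-membered ring is bonded directly to C5, and the ring stays closed. Each product is a five-membered ring with one nitrogen and one carbon-nitrogen double bond. On that ring, C1 carries the ethyl group, and its neighbour C5 carries the allyl or cyclopropyl group.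

The two barriers have the same kind of zero: the separated molecules; one set of geometries, from B3LYP-D3(BJ)/def2-SVP, serves both levels; electronic energy and the gas phase apply to every barrier here; gaps of 1.0 kcal/mol or less are left uncalled.

The allyl member comes to a barrier of 5.8 kcal/mol at M06-2X/def2-TZVP, the cyclopropyl member to one of 7.3 kcal/mol; between the two lies a gap of 1.5 kcal/mol, the allyl member being the lower.

For the allyl member the barrier at ωB97M-V/def2-TZVP is 5.5 kcal/mol, for the cyclopropyl member it is 6.7 kcal/mol; the gap is 1.2 kcal/mol, and the lower barrier is the allyl member's.

Going from M06-2X/def2-TZVP to ωB97M-V/def2-TZVP, the barrier of the allyl member moves by -0.3 kcal/mol, that of the cyclopropyl member by -0.6 kcal/mol; the cyclopropyl member's barrier less the allyl member's makes a gap of +1.5 kcal/mol before the change and of +1.2 kcal/mol after, a move of 0.3 kcal/mol.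

Across 102 counted pairs of 130 reactions in this class, barriers move by 0.3 kcal/mol in the median, gaps by 0.2 kcal/mol, each taken without its sign; in eight of ten pairs the gap moves by 0.4 kcal/mol at most; the order that is called at M06-2X/def2-TZVP, in 80 pairs, stands at ωB97M-V/def2-TZVP in 77, is turned round in none and is too close to call in 3; this pair is one of those counted.

With a further pair of the class in view, the gap at ωB97M-V/def2-TZVP is usually found within 0.4 kcal/mol of the gap at M06-2X/def2-TZVP; the barriers themselves move somewhat further: 0.3 kcal/mol in the median against 0.2 kcal/mol, less than twice as far; the 0.4 kcal/mol comes from the spread of the gaps' moves and says nothing of the error of either level.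

For this pair the gap's move is 0.3 kcal/mol: within the 0.4 kcal/mol that covers eight cases of ten; the allyl member has the lower barrier at M06-2X/def2-TZVP and at ωB97M-V/def2-TZVP alike: the order holds.

How often such an estimate holds was counted on some computed cases of the class; for further cases it may hold less often.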